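In `CC[S@:7](=O)[O:3][CH2:5][C:2]#[C:8]c1ccc(Br)cc1>>CC[S:7](=O)(=[O:3])[C:8](c1ccc(Br)cc1)=[C:2]=[CH2:5]` the new bond is C8-S7 and the bond that breaks is C5-O3. Reading the left side as a chemist does, S7 carries the ethyl group, a doubly bonded oxygen and O3, and O3 links it to the methylene carbon C5. C5 stands on C2, and C2 is triple-bonded to C8, which bears the bromophenyl ring. On the right side S7 holds both oxygens and C8, and C8, C2 and C5 make up an allene. In the same step O3-S7 rises to a double bond, C2-C5 rises to a double bond, and C8-C2 drops to a double bond. The step drawn here, read from left to right, is a [2,3] rearrangement of a propargyl sulfinate to an allenyl sulfone. At the transition state the reacting atoms form a ring of five atoms.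

Anyone planning to use this step wants to know how high that saddle point stands. Is there one answer to that? Which number goes in the notebook, and how does it move with the kind of energy and with the method?

Before any number, one line of bookkeeping: the setting, unless another is named: electronic energy, ωB97M-V/def2-TZVP//B3LYP-D3(BJ)/def2-SVP, the gas phase, with a barrier measured from the reactant at its lowest located minimum. The bare climb over the saddle point comes out as a 27.6 kcal/mol barrier at ωB97M-V/def2-TZVP//B3LYP-D3(BJ)/def2-SVP in the gas phase, in electronic energy, above the reactant at its lowest located minimum. With zero-point energy included, the calculation arrives at a 26.9 kcal/mol barrier at ωB97M-V/def2-TZVP//B3LYP-D3(BJ)/def2-SVP in the gas phase, in electronic energy with zero-point energy, above the reactant at its lowest located minimum. Enthalpy gives a 26.2 kcal/mol barrier at ωB97M-V/def2-TZVP//B3LYP-D3(BJ)/def2-SVP in the gas phase, in enthalpy, above the reactant at its lowest located minimum. Free energy gives a 29.9 kcal/mol barrier at ωB97M-V/def2-TZVP//B3LYP-D3(BJ)/def2-SVP in the gas phase, in free energy (harmonic, 1 atm), above the reactant at its lowest located minimum. Treating the low modes separately, the figure becomes a 28.5 kcal/mol barrier at ωB97M-V/def2-TZVP//B3LYP-D3(BJ)/def2-SVP in the gas phase, in free energy (low modes after Grimme, 1 atm), above the reactant at its lowest located minimum.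

A standard state is the reference concentration or pressure at which each dissolved species is taken to stand when its free energy is quoted. Changing that reference, the harmonic treatment gives a 29.9 kcal/mol barrier at ωB97M-V/def2-TZVP//B3LYP-D3(BJ)/def2-SVP in the gas phase, in free energy (harmonic, 1 M), above the reactant at its lowest located minimum. The treatment of the low modes then gives a 28.5 kcal/mol barrier at ωB97M-V/def2-TZVP//B3LYP-D3(BJ)/def2-SVP in the gas phase, in free energy (low modes after Grimme, 1 M), above the reactant at its lowest located minimum.

Now keep the structures and change the method. With the saddle point and the minima on both sides kept as optimised at B3LYP-D3(BJ)/def2-SVP, the barrier in electronic energy above the reactant at its lowest located minimum in the gas phase comes to 32.8 kcal/mol at B3LYP-D3(BJ)/def2-SVP, 34.5 kcal/mol at B3LYP/6-31G(d), 34.8 kcal/mol at M06-2X/6-31G(d), 28.5 kcal/mol at PBE0-D3(BJ)/def2-SVP and 27.6 kcal/mol at ωB97M-V/def2-TZVP. Set against the geometry's own level, in electronic energy in the gas phase, the change from B3LYP-D3(BJ)/def2-SVP to B3LYP/6-31G(d)//B3LYP-D3(BJ)/def2-SVP raises the barrier, counted from the reactant at its lowest located minimum, by 1.7 kcal/mol. Next, in electronic energy in the gas phase, the change from B3LYP-D3(BJ)/def2-SVP to M06-2X/6-31G(d)//B3LYP-D3(BJ)/def2-SVP raises the barrier, counted from the reactant at its lowest located minimum, by 2.0 kcal/mol. Finally, in electronic energy in the gas phase, the change from B3LYP-D3(BJ)/def2-SVP to PBE0-D3(BJ)/def2-SVP//B3LYP-D3(BJ)/def2-SVP lowers the barrier, counted from the reactant at its lowest located minimum, by 4.3 kcal/mol.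

The step leads on to the allenyl sulfone. It has a reaction energy of -0.9 kcal/mol at B3LYP-D3(BJ)/def2-SVP in the gas phase, in electronic energy, between the minima at the two ends of the path. It also has a reaction energy of -12.4 kcal/mol at ωB97M-V/def2-TZVP//B3LYP-D3(BJ)/def2-SVP in the gas phase, in electronic energy, between the minima at the two ends of the path.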